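In `Brc1ccc(/[CH:5]=[CH:6]/[CH2:2][B:9]2OCCO2)cc1>>Brc1ccc([C@H:5]([CH:6]=[CH2:2])[B:9]2OCCO2)cc1`, a para-bromophenyl ring stands on C5 and the boron atom B9 stands on C2.

The step drawn here, read from left to right, is a 1,3-borotropic shift of an allylboron compound.

What does each carbon of the chain bear in the reactant? C5 bears one hydrogen and the aryl ring, and the bromine stands para to C5 on that ring. C6 bears one hydrogen and lies between C5 and C2. The double bond joins C5 to C6 and is drawn trans, with the aryl ring and C2 on opposite sides. C2 is a methylene carbon, bonded by single bonds to C6 and to B9.

What surrounds the boron? B9 has three bonds, one to C2 and two to oxygen atoms. These two oxygens are linked by two methylene carbons, and this closes a ring of five atoms with B9 as one of its members. That ring stands unchanged in the product, as do the aryl ring and its bromine.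

Which bonds change? B9-C5 forms and B9-C2 breaks. C2-C6 rises to a double bond, and C6-C5 drops to a single bond. Every hydrogen stays on its carbon.

What is new in the product? C5 now bears four different groups: hydrogen, the aryl ring, B9 and C6. This makes C5 a stereocentre, drawn as one configuration. The new double bond forms a vinyl group on C5, with C2 as its methylene end.

Both barriers are electronic energies in the gas phase, counted from the reactant at its lowest located minimum, on geometries from B3LYP-D3(BJ)/def2-SVP.

This step's barrier is 42.0 kcal/mol at B3LYP-D3(BJ)/def2-SVP and 40.5 kcal/mol at ωB97M-V/def2-TZVP: it moves by -1.5 kcal/mol.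

In its class, 49 steps computed alike, the same change comes to -1.6 kcal/mol in the median and to between -2.9 kcal/mol and -0.7 kcal/mol in eight of ten: this step lies inside that span.

A next step of this class computed alike: its barrier at B3LYP-D3(BJ)/def2-SVP plus the class's median, give or take 1.3 kcal/mol, is what to expect at ωB97M-V/def2-TZVP: it held in eight of ten or more of these steps.

This step's own sum, 40.4 kcal/mol, misses its barrier at ωB97M-V/def2-TZVP by 0.1 kcal/mol: within the allowance; taken as it is, the barrier at B3LYP-D3(BJ)/def2-SVP misses that at ωB97M-V/def2-TZVP by 1.5 kcal/mol; this step is itself among the 49 steps counted.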